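Every bond survives this step, and each molecule finishes as the same drawing it started from. In each the step is the passage of two linked aromatic rings through a common plane. I want to read the atoms flanking each axis before I touch any energy, and I want to know which atoms must slide past each other. Behind both geometries and energies stands a neural network potential named OrbMol v2.

I begin with `[CH:7](C)([c:4]1[n:1]([c:8]2ccc(C(O)=O)cc2n1)-[c:2]1[c:5](c(OC)cc[cH:6]1)O)C`, molecule A. A benzimidazole nitrogen holds the axis, and the benzene part of that fused system carries a carboxylic acid. The other ring is a benzene ring with a methoxy group. Next to the axis of molecule A, C5 bears a hydroxy group, C6 bears a hydrogen, C4 bears a branched alkyl carbon and C8 belongs to a fused ring. At the top C4 of molecule A faces C6 and C8 faces C5.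

My second case is `c1ccccc1Cn1c([n:10][c:14]2c1c([n:15][n:9]2-[c:13]1[cH:11]cc(C(C)C)c[c:12]1Br)C)CC`, molecule B. Here a pyrazole ring is fused to an imidazole ring. A benzyl group sits on the imidazole nitrogen, an ethyl group sits on the carbon beside it, and a methyl group sits on the pyrazole carbon. The benzene ring on the axis carries an isopropyl group. Around N9-C13 of molecule B, C14 belongs to a fused ring, N15 is bare, C12 bears a bromine and C11 bears a hydrogen. At the top C14 of molecule B faces C11 and N15 faces C12.

My third case is `C1C[CH:21]1[c:17]1[n:23](-[c:24]2[cH:22]c([nH]c3cccc[c:19]32)=O)[n:18]cc1C(=O)N/C(=N/[H])N`, molecule C. A pyrazole ring meets a quinolinone, and the pyrazole also holds an acylguanidine arm. Around N23-C24 of molecule C, N18 is bare, C17 bears a branched alkyl carbon, C22 bears a hydrogen and C19 belongs to a fused ring. Going through the plane brings C17 of molecule C past C22 and N18 past C19. The potential was built to copy ωB97M-V/def2-TZVPD.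

How do the three barriers rank?

Gas-phase electronic energy is meant, measured from the starting form. I write down a 24.7 kcal/mol barrier for molecule A. Each barrier comes from one starting conformer only. The twist of one ring against the other of molecule A reads 11° at the top, against about 75° at the outset and about 70° at the finish. At the top, where C4 of molecule A meets C6, H7···H6 is down to 1.75 Å. The end minus the start of molecule A is 0.7 kcal/mol, too little to call one the lower.

Next I note a saddle point 2.8 kcal/mol above the start for molecule B. The twist about N9-C13 of molecule B reads 0° at the top, against about 65° at the outset and about 50° at the finish. Where C14 of molecule B passes C11, N10···H11 closes to 2.23 Å at the top. End minus start of molecule B is 0.1 kcal/mol, too little to call one the lower.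

Last I take a climb of 8.8 kcal/mol to the saddle point for molecule C. The angle between the two ring planes of molecule C is about 65° at the outset, 4° at the top and about 70° at the finish. At the top, where C17 of molecule C meets C22, H21···H22 is down to 2.07 Å. The second minimum of molecule C sits 1.6 kcal/mol above the first. Each molecule has one computed saddle point here, and others may exist.

I line the three up side by side. From the lowest barrier to the highest the order is molecule B, molecule C, molecule A. I keep the drawings in front of me as I read that list. These are different molecules, so a gap in barrier need not come from the axis alone.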